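A: The forecaster looked at `N1(C[C@@H](N)CC1)c1c(cn2c(c1C)[c:6]([CH:1]=[CH2:2])cc(c2=O)C(=O)O)F.[C:3](F)(F)F>>O=C(O)c1c[c:6]([CH:1][CH2:2][C:3](F)(F)F)c2n(c1=O)cc(F)c(N1C[C@H](CC1)N)c2C` and reasoned that the radical should attack C2, the unsubstituted end of the vinyl group.

B: As drawn, the step is an addition of a carbon radical to the unsubstituted end of a vinyl arene. Which bonds does the drawing change?

A: C2-C3 forms, and C3 is the radical carbon bearing three fluorines. C2-C1 drops to a single bond. C1 is joined to C6, a ring carbon of the fused bicyclic core, and the product as drawn carries the unpaired electron on C1.

B: What did that suggest about the energy of the step?

A: The forecaster reasoned that the unpaired electron should spread into the ring bearing C6. It argued that a strong carbon-carbon sigma bond, gained at the cost of a pi bond, should make the step strongly exothermic with that delocalisation.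

B: And the electronic character of the partners?

A: The forecaster pictured the radical as pyramidal and electron-poor and the conjugated alkene as relatively electron-rich. It reasoned that partial charge transfer to the radical should stabilise the transition state. That effect and the driving force should combine to give a very low intrinsic barrier.

B: And the barrier itself?

A: The forecaster reasoned that so large a molecule should bind the radical through weak contacts. That binding should be largely lost at the saddle point, since the radical would have to sit over the terminal carbon. The barrier would then stand somewhat above the intrinsic value.

B: What about the shape of the transition state?

A: The forecaster judged that a low barrier and a large driving force should mean an early transition state. The forming bond should stay well beyond a normal bond length.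

B: What kind of calculation tests this?

A: OrbMol v2 (a neural network potential) supplied both energies and geometries. The zero is the complex of the two partners, in gas-phase electronic energy.

B: How high does the barrier lie?

A: The calculation gives a 2.7 kcal/mol barrier. The blind guess of 3.2 kcal/mol for the barrier came out 0.5 kcal/mol too high. Just one starting conformer and arrangement of the partners was followed.

B: And the energy of the step?

A: The step has a reaction energy of -44.6 kcal/mol, between the path's two minima.

B: Now the bonds around C1.

A: The vinyl group shows C2-C1 of length 1.33 Å at the reactant end of the path, a C2-C1 distance of 1.34 Å at the saddle and a C2-C1 distance of 1.49 Å at the end of the path. Its link to the ring shows C1-C6 of length 1.47 Å in the path's first minimum, a C1-C6 distance of 1.47 Å at the saddle and a C1-C6 distance of 1.40 Å at the path's end.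

B: And the new bond to the trifluoromethyl carbon?

A: The optimised geometries have C2-C3 measuring 1.51 Å at the product end of the path and a C2-C3 distance of 2.69 Å in the transition structure. The guess of 2.42 Å for C2-C3 turned out 0.27 Å too short. The potential imitates ωB97M-V in def2-TZVPD.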